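`COC(=O)[C:6]#[N+:2][N-:1]C.c1ccc([N:4]=[C:9]=[S:5])cc1`

Two bonds have to be made, C6-S5 and N1-C9, and the drawing marks none that breaks: `COC(=O)[C:6]#[N+:2][N-:1]C.c1ccc([N:4]=[C:9]=[S:5])cc1>>COC(=O)[c:6]1[n:2][n:1](C)/[c:9](=[N:4]\c2ccccc2)[s:5]1`. The step drawn here, read from left to right, is a 1,3-dipolar cycloaddition of a nitrile imine to an isothiocyanate. Partner A is `C[N-:1][N+:2]#[C:6]C(=O)OC`, which bears N1, N2 and C6, and partner B is `[S:5]=[C:9]=[N:4]c1ccccc1`, which bears N4, S5 and C9.

I read the atoms. In partner A, N1 carries a methyl group and a formal negative charge. N2 carries the formal positive charge and stands between N1 and C6. C6 is tied to N2 by a triple bond, and it carries the ester group. In partner B, C9 stands between N4 and S5, with a double bond to each. N4 carries the phenyl ring. The product has a five-membered ring. C6, N2, N1, C9 and S5 make up that ring, and N4 stands outside it with its phenyl ring.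

I need terms for tracking the bonds, and I fix them now: by bond order is meant the Wiberg bond order in the IAO basis, by charge the IAO charge, at B3LYP-D3(BJ)/def2-SVP.

My questions are set. Is there an intermediate between the two ends? Which new bond has come further at the saddle point? Which partner gives electrons? How high is the climb?

I start with the path. The path has a single stage.

Next, the saddle point itself. The optimised structure has C6-S5 at 2.27 Å and N1-C9 at 2.64 Å at the transition state. The ring at the other end has C6-S5 measuring 1.76 Å at the product end of the path and N1-C9 measuring 1.41 Å.

Now I compare the two new bonds. The bond order of C6-S5 at the transition state, 0.39, is larger than that of N1-C9, 0.12. C6-S5 has covered 36% of the way to its product bond order at the transition state, and N1-C9 has covered 10% of the way to its product bond order. Along the path N1-C9 lags behind C6-S5.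

Where does that place the saddle point between the two ends? On average the two forming bonds stand at 23% of their change in bond order at the transition state, and the saddle point is early.

What about the bonds already in place? In partner A, I find a bond order of 1.50 for N2-N1 at the transition state and a bond order of 1.87 for C6-N2. In partner B, I find a bond order of 1.59 for S5-C9.

Energies come next, and energies are given in electronic energy at ωB97M-V/def2-TZVP//B3LYP-D3(BJ)/def2-SVP in the gas phase, unless something else is named, and a barrier is counted from the separated molecules.

Which partner gives electrons? I try the frontier orbitals. The gap from the HOMO of partner A to the LUMO of partner B at B3LYP-D3(BJ)/def2-SVP, 5.2 eV, and the gap from the HOMO of partner B to the LUMO of partner A at B3LYP-D3(BJ)/def2-SVP, 5.1 eV, are about the same. I turn to the charge itself. Partner B has given up 0.19 e of charge at the transition state, and partner A has taken up 0.19 e of charge at the transition state. I check S5, the atom that is closing onto C6. I set S5 with a charge of -0.03 e at the reactant end of the path beside S5 with a charge of 0.12 e at the transition state.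

What does it cost to bend each partner into shape? The electronic distortion energy of partner A at B3LYP-D3(BJ)/def2-SVP in the gas phase, 17.2 kcal/mol, is larger than that of partner B, 3.1 kcal/mol. What comes back from their contact? I get an electronic interaction energy of -17.0 kcal/mol between the two distorted partners at the transition state at B3LYP-D3(BJ)/def2-SVP in the gas phase. The 17.2 kcal/mol of electronic energy to distort partner A, the 3.1 kcal/mol of electronic energy to distort partner B and the electronic interaction energy of -17.0 kcal/mol between them add up to the barrier of 3.3 kcal/mol in electronic energy above the separated molecules at B3LYP-D3(BJ)/def2-SVP in the gas phase.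

Now the climb itself. I arrive at an 8.4 kcal/mol barrier above the separated molecules, in electronic energy at ωB97M-V/def2-TZVP//B3LYP-D3(BJ)/def2-SVP in the gas phase.

Where does the step end? It ends at a reaction energy of -60.9 kcal/mol between the separate, relaxed molecules of the two sides, in electronic energy at ωB97M-V/def2-TZVP//B3LYP-D3(BJ)/def2-SVP in the gas phase.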